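What can be read off the drawing alone? The reactant `[H]/N=[C:9](/C)[CH:2](C)[C:1]#[CH:3]` has an imine carbon, C9, which carries a methyl group and the nitrogen with its hydrogen. C9 is bonded to C2, and C2 bears a methyl group, a hydrogen and the alkyne carbon C1. C1 is triply bonded to C3, a terminal carbon with one hydrogen. In the product `[H]/N=[C:9](/C)[CH:3]=[C:1]=[CH:2]C` the imine carbon sits on C3, and the three carbons C3, C1 and C2 are joined by two cumulated double bonds.

Which bonds have to change? C9-C2 breaks. C9-C3 forms. C3-C1 drops to a double bond, and C2-C1 rises to a double bond. The four labelled atoms C9, C2, C1 and C3 make up a ring of four at the saddle point, and no other atom takes part.

What would one say before any number is known? The forecaster reasoned that a carbon group bridging both termini of a three-carbon unit in a four-membered arrangement would be electronically disfavoured. It reasoned that the imine nitrogen could take up electron density as the old bond loosens, and that the two methyl groups should stabilise whatever character builds on their carbons. The forecaster concluded that the barrier should nevertheless stand above the range of ordinary pericyclic steps. For the geometry it expected two long partial bonds of similar length, with the breaking one expected to be the slightly shorter. The forecaster thought that a breaking single bond should give up its bond order while the new bond has gained little, so the breaking bond was expected to be the further along.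

How long are the two partial bonds at the saddle point? The calculation gives this comparison: C9-C2 at the transition state, 2.23 Å, is longer than C9-C3, 2.18 Å. On the breaking bond: the blind forecast of 2.15 Å for C9-C2 at the transition state was 0.08 Å too short, which counts as a hit. On the forming bond: the forecast of 2.22 Å for C9-C3 was 0.04 Å too long, which counts as a hit.

A distance does not say how much bonding is left, and for that a definition is needed: by bond order is meant the Wiberg bond order in the IAO basis, by charge the IAO charge, at B3LYP-D3(BJ)/def2-SVP on the data set's geometries. The calculation gives a C9-C2 bond order of 0.27 at the transition state and a C9-C3 bond order of 0.27. What share of its own change does each number stand for? On the shares: C9-C2 has made 73% of its change in bond order, and C9-C3 has made 26% of its change in bond order. On the two changing bonds: the blind forecast that C9-C2 would be further along than C9-C3 at the transition state holds: at the transition state, C9-C2 is further along than C9-C3. What of the three-carbon unit itself? The calculation finds a C3-C1 bond order of 2.25 at the transition state and a C2-C1 bond order of 1.32. Where does that place the saddle point between the two sides? On the average: the two forming and breaking bonds have made 50% of their change in bond order on average, and the transition state is central.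

Is charge separated between the migrating carbon and the two termini? The calculation puts a charge of 0.32 e on C9 at the transition state, beside a charge of -0.34 e on C3 and a charge of -0.25 e on C2.

Only now does the height come into question, and it needs a convention: energies are given in electronic energy at B3LYP-D3/TZVP in the gas phase, unless something else is named, and a barrier is counted from the reactant as the data set optimised it on its own. The RGD1 data set reports no path followed from this saddle point at a DFT level; it assigned the saddle point to this reaction with a trained classifier; the energies, at B3LYP-D3/TZVP, are the set's own, and the bond orders and charges are ours, at B3LYP-D3(BJ)/def2-SVP on the set's geometries. The data set lists this step in the opposite direction: the side told here as the reactant is the one that it lists as the product, and the barrier told here is counted from the data set's own energies of the saddle point and of that side.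

How high is the barrier? The calculation gives a 72.4 kcal/mol barrier in electronic energy at B3LYP-D3/TZVP in the gas phase (above the reactant as the data set optimised it on its own). On the barrier: the blind forecast of 48.0 kcal/mol for the barrier in electronic energy at B3LYP-D3/TZVP in the gas phase (above the reactant as the data set optimised it on its own) was 24.4 kcal/mol too low. How do the two sides compare? The calculation gives a reaction energy of -9.6 kcal/mol in electronic energy at B3LYP-D3/TZVP in the gas phase (between the molecules of the two sides, each as the data set optimised it on its own). And the way back? For it the calculation gives a reverse barrier in electronic energy at B3LYP-D3/TZVP in the gas phase (above the product as the data set optimised it on its own) that comes to 82.0 kcal/mol.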